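In `C[C:4]([CH3:5])=[CH:10][C-:6](C)[N+:2]#[C:7]c1ccc(Br)cc1>>C[C:4](=[CH2:5])/[CH:10]=[C:6](C)\[N:2]=[CH:7]\c1ccc(Br)cc1`, the bonds to be made and broken are both bonds to H5: H5-C5 has to break and H5-C7 has to form. As drawn, from left to right, this step is a [1,6] shift of hydrogen from a methyl group, cis to the dipole on the far carbon of the vinyl group, to the nitrile carbon of a C-vinyl nitrile ylide, giving a 2-azatriene. The chain linking the two carbons runs through C4, C10, C6 and N2. C5 is a methyl carbon on C4, which carries a second methyl group, and C7 bears the bromophenyl ring. Along that chain the drawn bonds are rearranged: C5-C4 rises to a double bond, C10-C6 rises to a double bond, C4-C10 drops to a single bond and N2-C7 drops from a triple to a double bond. In the reactant, C6 carries a formal negative charge and N2 a formal positive charge; the product is drawn with neither.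

One saddle point joins these two structures, and that raises several questions. Which number does "the barrier" stand for? How far does it move with the level of theory? How far does it move with the medium? What follows is electronic energy at ωB97M-V/def2-TZVP on geometries from B3LYP-D3(BJ)/def2-SVP in the gas phase, with each barrier counted from the reactant at its lowest located minimum, wherever nothing else is named. For the passage of H5 from C5 to C7, the calculation arrives at a 14.2 kcal/mol barrier above the reactant at its lowest located minimum, in electronic energy at ωB97M-V/def2-TZVP//B3LYP-D3(BJ)/def2-SVP in the gas phase.

The geometries can stay as they are while the method used for the energy changes. Side by side, one set of structures, the saddle point and the minima on both sides as optimised at B3LYP-D3(BJ)/def2-SVP, gives a barrier in electronic energy above the reactant at its lowest located minimum in the gas phase of 10.4 kcal/mol at B3LYP-D3(BJ)/def2-SVP, 10.9 kcal/mol at B3LYP-D3(BJ)/6-31G(d), 13.6 kcal/mol at M06-2X/6-31G(d), 12.0 kcal/mol at ωB97X-D/def2-SVP and 14.2 kcal/mol at ωB97M-V/def2-TZVP. Each of these values can also be read against the level of the geometries themselves. For the first comparison, in electronic energy in the gas phase, the change from B3LYP-D3(BJ)/def2-SVP to B3LYP-D3(BJ)/6-31G(d)//B3LYP-D3(BJ)/def2-SVP moves the barrier, counted from the reactant at its lowest located minimum, by 0.5 kcal/mol: the two values count as about the same. In the second comparison, in electronic energy in the gas phase, the change from B3LYP-D3(BJ)/def2-SVP to M06-2X/6-31G(d)//B3LYP-D3(BJ)/def2-SVP raises the barrier, counted from the reactant at its lowest located minimum, by 3.2 kcal/mol. As a third comparison, in electronic energy in the gas phase, the change from B3LYP-D3(BJ)/def2-SVP to ωB97X-D/def2-SVP//B3LYP-D3(BJ)/def2-SVP raises the barrier, counted from the reactant at its lowest located minimum, by 1.6 kcal/mol.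

The medium comes next, with one solvent treated by two continuum models. With the first model, the barrier, counted from the reactant at its lowest located minimum, moves by 0.7 kcal/mol on the way from the gas phase into a conductor-like polarizable continuum model of toluene, at B3LYP-D3(BJ)/def2-SVP, in electronic energy: the two values count as about the same. With the second, the barrier, counted from the reactant at its lowest located minimum, rises by 1.3 kcal/mol on the way from the gas phase into the SMD (solvation model based on density) continuum model of toluene, at B3LYP-D3(BJ)/def2-SVP, in electronic energy. A second solvent, again under two continuum models, completes the comparison. In the first of these, the barrier, counted from the reactant at its lowest located minimum, rises by 1.4 kcal/mol on the way from the gas phase into a conductor-like polarizable continuum model of acetonitrile, at B3LYP-D3(BJ)/def2-SVP, in electronic energy. In the other, the barrier, counted from the reactant at its lowest located minimum, rises by 2.2 kcal/mol on the way from the gas phase into the SMD (solvation model based on density) continuum model of acetonitrile, at B3LYP-D3(BJ)/def2-SVP, in electronic energy.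

Where does the step lead? The path ends with a -19.5 kcal/mol reaction energy between the minima at the two ends of the path, in electronic energy at B3LYP-D3(BJ)/def2-SVP in the gas phase. It also ends with a -24.4 kcal/mol reaction energy between the minima at the two ends of the path, in electronic energy at ωB97M-V/def2-TZVP//B3LYP-D3(BJ)/def2-SVP in the gas phase.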